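Look at the two molecules before anything else. The alkene partner `CC/[CH:1]=[CH:10]/C=O` has an ethyl group on C1 and a formyl group on C10. The oxidant `FC(F)(F)[C:3](=[O:4])[O:5][OH:7]` has a trifluoromethyl group on C3, and its chain runs from C3 through O5 to O7, which bears H7. What has to happen? O7 is handed to the double bond: C1-O7 forms and C10-O7 forms, which closes a three-membered ring. O7-O5 breaks, O7-H7 breaks, and H7-O4 forms. The products are `CC[C@@H]1O[C@H]1C=O` and `O=C(O)C(F)(F)F`. At the saddle point, the formyl group is s-trans to the reacting double bond.

What would you expect from the drawing alone? The forecaster reasoned that the formyl group pulls density out of the double bond, so that the alkene should be a weaker partner for the incoming oxygen and the climb should grow. It reasoned that the trifluoromethyl group should make the peracid a stronger oxygen donor, and that this should largely compensate. For the reaction energy, the forecaster argued that a weak oxygen-oxygen bond and a pi bond would be traded for two strong carbon-oxygen bonds. It expected lost conjugation and the small ring to take a bit of that release back.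

Now you need an energy, and a convention comes with it: the level is ωB97M-V/def2-TZVP//B3LYP-D3(BJ)/def2-SVP in the gas phase and the energies are given in electronic energy, unless something else is named; a barrier is counted from the separated molecules. How high is the saddle point? The calculation finds a 20.4 kcal/mol barrier in electronic energy above the separated molecules at ωB97M-V/def2-TZVP//B3LYP-D3(BJ)/def2-SVP in the gas phase. On the barrier, the blind forecast of 17.0 kcal/mol for the barrier in electronic energy above the separated molecules at ωB97M-V/def2-TZVP//B3LYP-D3(BJ)/def2-SVP in the gas phase lies 3.4 kcal/mol under the calculated value. The other side of the profile is a reaction energy of -50.6 kcal/mol in electronic energy between the separate, relaxed molecules of the two sides at ωB97M-V/def2-TZVP//B3LYP-D3(BJ)/def2-SVP in the gas phase. The blind forecast of -55.0 kcal/mol for the reaction energy in electronic energy between the separate, relaxed molecules of the two sides at ωB97M-V/def2-TZVP//B3LYP-D3(BJ)/def2-SVP in the gas phase lies 4.4 kcal/mol under the calculated value.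

That was one way of quoting the same saddle point, and you can walk on from it. Zero-point energy is the vibrational energy that a molecule keeps even in its lowest vibrational state. With that term included, going from electronic energy to electronic energy with zero-point energy at B3LYP-D3(BJ)/def2-SVP in the gas phase moves the barrier, counted from the separated molecules, by 0.3 kcal/mol, which counts as about the same. Next, going from electronic energy to enthalpy at B3LYP-D3(BJ)/def2-SVP in the gas phase moves the barrier, counted from the separated molecules, by 0.2 kcal/mol, which counts as about the same. And the free energy? Here going from electronic energy to free energy (harmonic, 1 atm) at B3LYP-D3(BJ)/def2-SVP in the gas phase raises the barrier, counted from the separated molecules, by 10.1 kcal/mol, and the result is a 30.6 kcal/mol barrier in free energy (harmonic, 1 atm) above the separated molecules at ωB97M-V/def2-TZVP//B3LYP-D3(BJ)/def2-SVP in the gas phase. Change the standard state and you read a 28.7 kcal/mol barrier in free energy (harmonic, 1 M) above the separated molecules at ωB97M-V/def2-TZVP//B3LYP-D3(BJ)/def2-SVP in the gas phase. Which number do you get once the low modes are treated after Grimme? The same saddle point then stands as a 32.7 kcal/mol barrier in free energy (low modes after Grimme, 1 atm) above the separated molecules at ωB97M-V/def2-TZVP//B3LYP-D3(BJ)/def2-SVP in the gas phase.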